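Student: Which of all these numbers is the barrier of this reaction?

Tutor: Let us start from the bonds in `O=[C:6]=[C:9](F)F.CC(=O)[C:7]#[C:2]C(C)(C)C>>CC(=O)[C:7]1=[C:2](C(C)(C)C)[C:9](F)(F)[C:6]1=O`. C9-C2 forms, and C6-C7 forms. C9-C6 drops to a single bond. C7-C2 is drawn triple in the alkyne and double in the product. C2 carries the tert-butyl group and C7 carries the acetyl group, while C9 keeps both fluorines and C6 keeps its oxygen. As drawn, from left to right, this step is a [2+2] cycloaddition of a ketene with an alkyne to a cyclobutenone.

Two questions are open now. How high is the saddle point between these structures? And how does its height depend on the kind of energy we quote? Every barrier I give you belongs to that same saddle point, and each one is a correct number for what it names.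

We need a convention before the first value: unless the sentence names something else, read every energy as electronic energy at ωB97M-V/def2-TZVP on geometries from B3LYP-D3(BJ)/def2-SVP in the gas phase and every barrier as measured from the separated molecules. On this convention, the starting value is a 3.7 kcal/mol barrier in electronic energy above the separated molecules at ωB97M-V/def2-TZVP//B3LYP-D3(BJ)/def2-SVP in the gas phase.

Zero-point energy is the first thing to include, and with it the step shows a 4.3 kcal/mol barrier in electronic energy with zero-point energy above the separated molecules at ωB97M-V/def2-TZVP//B3LYP-D3(BJ)/def2-SVP in the gas phase. Going from electronic energy to electronic energy with zero-point energy at B3LYP-D3(BJ)/def2-SVP in the gas phase moves the barrier, counted from the separated molecules, by 0.6 kcal/mol: the two values count as about the same.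

Enthalpy is the next kind along, and there the calculation finds a 4.0 kcal/mol barrier in enthalpy above the separated molecules at ωB97M-V/def2-TZVP//B3LYP-D3(BJ)/def2-SVP in the gas phase. Going from electronic energy to enthalpy at B3LYP-D3(BJ)/def2-SVP in the gas phase moves the barrier, counted from the separated molecules, by 0.3 kcal/mol: the two values count as about the same.

Free energy comes after that, and the harmonic treatment gives a 17.7 kcal/mol barrier in free energy (harmonic, 1 atm) above the separated molecules at ωB97M-V/def2-TZVP//B3LYP-D3(BJ)/def2-SVP in the gas phase. Going from electronic energy to free energy (harmonic, 1 atm) at B3LYP-D3(BJ)/def2-SVP in the gas phase raises the barrier, counted from the separated molecules, by 14.0 kcal/mol.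

Now take the low modes, the next thing to vary. Treating them after Grimme, the calculation arrives at an 18.1 kcal/mol barrier in free energy (low modes after Grimme, 1 atm) above the separated molecules at ωB97M-V/def2-TZVP//B3LYP-D3(BJ)/def2-SVP in the gas phase. Going from electronic energy to free energy (low modes after Grimme, 1 atm) at B3LYP-D3(BJ)/def2-SVP in the gas phase raises the barrier, counted from the separated molecules, by 14.4 kcal/mol.

One choice remains, the standard state. The standard state of a free energy for dissolved molecules is the reference concentration assigned to every species, a fixed amount of substance per volume. With that reference, the harmonic treatment gives a 15.8 kcal/mol barrier in free energy (harmonic, 1 M) above the separated molecules at ωB97M-V/def2-TZVP//B3LYP-D3(BJ)/def2-SVP in the gas phase. The treatment after Grimme gives a 16.2 kcal/mol barrier in free energy (low modes after Grimme, 1 M) above the separated molecules at ωB97M-V/def2-TZVP//B3LYP-D3(BJ)/def2-SVP in the gas phase.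

Where does the step lead?

The step has a reaction energy of -70.3 kcal/mol in electronic energy between the minima at the two ends of the path at B3LYP-D3(BJ)/def2-SVP in the gas phase. It also has a reaction energy of -70.9 kcal/mol in electronic energy between the minima at the two ends of the path at ωB97M-V/def2-TZVP//B3LYP-D3(BJ)/def2-SVP in the gas phase.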